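`C[Si](C)(C)O/[CH:6]=[CH:3]/[CH2:7][O:9][CH:1]=[CH2:5]`

The six atoms C5, C1, O9, C7, C3 and C6 make up the ring in which the bonds change, and at the saddle point this ring has a chair shape. In the reactant `C=COC/C=C/O[Si](C)(C)C`, labelled `C[Si](C)(C)O/[CH:6]=[CH:3]/[CH2:7][O:9][CH:1]=[CH2:5]`, all six belong to one open chain. At one end of that chain stands the methylene carbon C5, doubly bonded to C1. C1 carries one hydrogen and is bonded to the ether oxygen O9. O9 is joined to the methylene carbon C7, C7 is joined to C3, and C3 is doubly bonded to C6. C3 and C6 each carry one hydrogen. C6 also bears a trimethylsilyloxy group, whose oxygen and silicon lie outside the ring. This group and C7 are drawn trans across the double bond between C6 and C3. C5 and C6, the two ends of the six-atom stretch, share a bond in the product alone.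

The whole change is written `C[Si](C)(C)O/[CH:6]=[CH:3]/[CH2:7][O:9][CH:1]=[CH2:5]>>C[Si](C)(C)O[C@@H:6]([CH2:5][CH:1]=[O:9])[CH:3]=[CH2:7]`. C5-C6 forms as a new bond and O9-C7 breaks, so one carbon-carbon bond takes the place of one carbon-oxygen bond. C1-O9 rises to a double bond and C7-C3 rises to a double bond, while C5-C1 drops to a single bond and C3-C6 drops to a single bond.

The product `C=C[C@H](CC=O)O[Si](C)(C)C`, labelled `C[Si](C)(C)O[C@@H:6]([CH2:5][CH:1]=[O:9])[CH:3]=[CH2:7]`, is an aldehyde, with O9 as its carbonyl oxygen on C1, which keeps its hydrogen. C5 is now a methylene group between C1 and C6. C3 and C7 form a vinyl group attached to C6 through C3, with C7 as its methylene end. The trimethylsilyloxy group stays on C6, which also keeps its hydrogen. C6 thus bears four different groups and is drawn as a single stereocentre.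

A card of this reaction's class is counted over 55 reactions that we have computed ourselves, each with a path that joins its two ends; each is, as drawn, a Claisen-type [3,3]-sigmatropic rearrangement of an allyl vinyl or allyl aryl ether, sulfide or amine; all of them are computed here along the path that passes through a chair-shaped saddle point, start from a 6-substituted allyl vinyl ether, and vary in the (E) group on the end carbon of the allyl part. Energies are electronic energies at ωB97M-V/def2-TZVP//B3LYP-D3(BJ)/def2-SVP in the gas phase; a barrier counts from the minimum at the reactant end of the path. On the card the middle eight tenths of the barriers run from 31.0 kcal/mol to 32.4 kcal/mol, around a median of 31.7 kcal/mol. With each member left out in turn, the median of the others misses its barrier by 0.4 kcal/mol on the mean and comes within two kcal/mol for 100% of them. Made without this reaction, the estimate is 31.7 kcal/mol. Calculated, the barrier is 31.6 kcal/mol. Against the card's middle eight tenths this barrier lies inside the span. The estimate is 0.1 kcal/mol too high; this miss is smaller than the card's mean error, 0.4 kcal/mol. At the saddle point, C5-C6 measures 2.33 Å to 2.39 Å in eight of ten of the card's reactions, 2.37 Å by the card's estimate and 2.39 Å in the calculation; O9-C7 measures 1.92 Å to 2.02 Å in eight of ten of the card's reactions, 1.97 Å by the card's estimate and 2.04 Å in the calculation. The saddle point is central, judged by how far the bond changes have come.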